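`CC(=O)[N-:9][N+:3](C)=[CH2:8].C1CC1[CH:5]=[CH2:6]>>CC(=O)[N:9]1[N:3](C)[CH2:8][CH2:6][C@@H:5]1C1CC1`

`CC(=O)[N-:9][N+:3](C)=[CH2:8].CC(=O)O[CH:5]=[CH2:6]>>CC(=O)O[C@@H:5]1[N:9](C(C)=O)[N:3](C)[CH2:8][CH2:6]1`

Taken from left to right as drawn, each of the two reactions is a 1,3-dipolar cycloaddition of an azomethine imine to an alkene.

The cyclopropyl member and the acetoxy member have the same azomethine imine on the left-hand side: N9 carries the negative charge and an acetyl group, while N3 carries the positive charge and a methyl group and is double-bonded to the methylene carbon C8. Beside it on the left stands an alkene, with C5 double-bonded to the methylene carbon C6. The right-hand side of each reaction is one neutral molecule, a five-membered ring with two nitrogens next to each other. Going round that ring, the atoms are N9, N3, C8, C6 and C5, and C5 closes back onto N9. The right-hand side has two bonds that the left-hand side lacks: C8-C6 forms and N9-C5 forms. C8-N3 drops to a single bond, and C6-C5 drops to a single bond. The one group that is changed stands on C5: a cyclopropyl ring, joined through one of its carbons, in the cyclopropyl member, and an acetoxy group, joined through its ester oxygen, in the acetoxy member. It sits on C5 on both sides, directly on an atom whose bonds change.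

One definition serves both members: right-hand side less left-hand side, taken between the separate, relaxed molecules of the two sides; structures are not part of the comparison: reactants and products are the gas-phase ones in both media; what is compared throughout is the electronic reaction energy at B3LYP-D3(BJ)/def2-SVP; which member has the lower, that is the more negative, reaction energy is said only for differences above 1.0 kcal/mol.

In the gas phase the cyclopropyl member shows a reaction energy of -48.9 kcal/mol, the acetoxy member one of -50.4 kcal/mol; the acetoxy member's reaction energy is the lower of the two, by 1.5 kcal/mol.

For the reaction energy in a conductor-like polarizable continuum model of toluene the calculation returns -46.8 kcal/mol for the cyclopropyl member and -49.0 kcal/mol for the acetoxy member, so that the acetoxy member lies 2.2 kcal/mol lower.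

The difference, the acetoxy member's reaction energy less the cyclopropyl member's, is itself a reaction energy: that of a formal exchange, the acetoxy member's reaction run forwards and the cyclopropyl member's run backwards.

As the medium changes, the cyclopropyl member's reaction energy shifts by +2.1 kcal/mol, the acetoxy member's by +1.4 kcal/mol; with its sign, the difference is -1.5 kcal/mol before and -2.2 kcal/mol after the change, 0.7 kcal/mol apart.

For 288 counted pairs from 303 reactions of the class, a reaction energy shifts by 2.9 kcal/mol in the median, a difference by 0.4 kcal/mol (sizes only); eight in ten differences change by 0.8 kcal/mol at most; a lower member can be named in the gas phase in 200 pairs: in the conductor-like model of toluene the same member is lower in 184, the other in none, and the call is too close in 16; this pair was itself counted for the class.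

If a further pair from the class is to be judged, take the difference in the conductor-like model of toluene to be its value in the gas phase: within 0.8 kcal/mol of that value eight times out of ten; the lower member stays the lower in 184 of 200 pairs that can be ranked; a difference changes by 0.4 kcal/mol in the median, a reaction energy on its own shifts by 2.9 kcal/mol: at least twice as much; the 0.8 kcal/mol reflects how the differences scatter, not how accurate the continuum model is.

For this pair the rule is off by 0.7 kcal/mol, a miss within the 0.8 kcal/mol that covers eight pairs in ten; and the acetoxy member keeps the lower reaction energy from the gas phase to the conductor-like model of toluene.

How often such an estimate holds was counted on some computed cases of the class; for further cases it may hold less often.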